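`n1[n:7]([c:9](-[c:10]2[c:8]([Cl:1])cc(Cl)c[cH:6]2)[c:4]2[CH2:2]CNCCc21)[CH:3](C)C`

The part that moves is C9-C10, the single bond from a pyrazole ring to a benzene ring carrying two chlorines. Here is the whole molecule: `n1[n:7]([c:9](-[c:10]2[c:8]([Cl:1])cc(Cl)c[cH:6]2)[c:4]2[CH2:2]CNCCc21)[CH:3](C)C`

First I sort out what kind of motion this is. No bond forms or breaks: this is a biaryl-type turn through the plane. A quick note on where everything in these notes comes from. OrbMol v2 (a neural network potential) yielded energies and structures.

Next to the axis, N7 bears a branched alkyl carbon, C4 belongs to a fused ring, C8 bears a chlorine and C6 bears a hydrogen. The branched carbon is the centre of an isopropyl group, and it carries H3. The fused ring is seven-membered, holds one ring nitrogen, and its carbon bonded to C4 carries H2. H6 sits on C6, and Cl1 sits on C8. The second chlorine sits on the ring carbon across from C10, away from the action.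

The drawing leaves several things open. How far out of the plane do the two rings sit at rest? When they do pass through the plane, which atoms meet which? Which atoms come nearest on each edge? How tall is the barrier, and do the two minima end up level?

Take the passage itself first. In the flat form N7 lines up with C6, and C4 with C8.

Now the shape at the three points. At the saddle point the twist of one ring against the other comes to 7°; it is about 75° in the first minimum and about 65° in the second minimum. At the saddle point C9-C10 comes to 1.49 Å; it is 1.48 Å in the first minimum and 1.47 Å in the second minimum. At the transition state the angle N7-C9-C10 comes to 120°; it is 123° in the first minimum and 123° in the second minimum. The torsion N7-C9-C10-C8 is 166° in the transition structure.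

Next come the contacts on the two edges. On the edge where N7 faces C6, the closest contact at the saddle point is H3···H6 at 1.77 Å. Where C4 passes C8, H2···Cl1 closes to 2.42 Å at the transition state. The potential aims to copy ωB97M-V in def2-TZVPD.

On to the energies. Energies are gas-phase electronic energy, counted from the starting minimum. Going from the first minimum over the transition state takes a barrier of 27.3 kcal/mol. The barrier comes from a single initial conformer. End minus start comes to 0.3 kcal/mol, and the two count as level.

One boundary belongs in these notes as well. Only this passage was computed, not the one that brings N7 past C8.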